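`C[n:7]1[n:1][n:4][c:2](-c2ccccc2C2OCCO2)[n:5]1`

The bonds that have to break are C2-N4 and N7-N1, in the reaction `C[n:7]1[n:1][n:4][c:2](-c2ccccc2C2OCCO2)[n:5]1>>C[N-:7][N+:5]#[C:2]c1ccccc1C1OCCO1.[N:1]#[N:4]`. As drawn, from left to right, this step is a loss of dinitrogen from a 2-substituted tetrazole to a nitrile imine. No bond is drawn between two atoms that were apart in the reactant.

The reactant `C[n:7]1[n:1][n:4][c:2](-c2ccccc2C2OCCO2)[n:5]1` is built on a five-membered ring of four nitrogens and one carbon, with the atoms in the sequence N7, N1, N4, C2, N5, and N5 joined back to N7. No atom of this molecule bears a formal charge. N7 carries a methyl group. C2 carries a benzene ring, and the ring carbon next to the point of attachment bears a dioxolane through its acetal carbon, the carbon that stands between the two oxygens.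

Breaking C2-N4 and N7-N1 cuts the five-membered ring into two fragments. N1 and N4 leave as dinitrogen, `[N:1]#[N:4]`, in which N1-N4 is drawn as a triple bond. The other fragment is `C[N-:7][N+:5]#[C:2]c1ccccc1C1OCCO1`, an open chain in which C2, N5 and N7 are linked in that sequence and C2-N5 is drawn as a triple bond. N5 bears the formal positive charge and N7 the formal negative charge. C2 has two neighbours in this product, N5 and the benzene ring carbon, and N7 has two, N5 and the methyl carbon.

One level serves throughout, B3LYP-D3(BJ)/def2-SVP, and the energies are electronic; each barrier stands above the reactant at its lowest located minimum; no structure was relaxed in a solvent model: each such model acts on the gas-phase geometries as they are. From the gas phase to a conductor-like polarizable continuum model of toluene this step's barrier goes from 42.5 kcal/mol to 44.3 kcal/mol, and the shift is +1.8 kcal/mol. Across the 274 steps counted in this class, this change of medium moves the barrier by +1.7 kcal/mol in the median; +0.6 kcal/mol to +2.0 kcal/mol covers eight of ten steps; this step, itself counted, lies within that span. When a further step of the class is taken up, add 1.7 kcal/mol to its barrier in the gas phase to estimate the one in the conductor-like model of toluene; that estimate has a margin of 1.1 kcal/mol, the farthest that the span runs from its median; no error of a continuum model is in that margin, only the spread of the shift; the margin of this class is larger than half of its median shift (1.1 kcal/mol against 1.7 kcal/mol): in eight of ten counted steps the barrier shifts the same way, by +0.6 kcal/mol at one end and +2.0 kcal/mol at the other. On the present step 42.5 kcal/mol plus 1.7 kcal/mol comes out at 44.2 kcal/mol, and the calculation in the conductor-like model of toluene has 44.3 kcal/mol, a distance of 0.1 kcal/mol, inside the margin; the barrier in the gas phase, left as it is, lies 1.8 kcal/mol from the value computed in the conductor-like model of toluene.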